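`N#CC[N:1]=[N+:2]=[N-:4].COC(=O)C[C:3]#[CH:9]>>COC(=O)C[c:3]1[n:4][n:2][n:1](CC#N)[cH:9]1`

`CC(C)[N:1]=[N+:2]=[N-:4].COC(=O)C[C:3]#[CH:9]>>COC(=O)C[c:3]1[n:4][n:2][n:1](C(C)C)[cH:9]1`

One class holds both reactions shown: taken from left to right as drawn, either one is a 1,3-dipolar cycloaddition of an azide to an alkyne.

One swap separates the two drawings: the group on N1 is cyanomethyl in the cyanomethyl member and isopropyl in the isopropyl member. Left-hand side, both members: an organic azide, the chain N1, N2, N4, with that group on N1, plus the same alkyne partner, C3 triple-bonded to C9, where C9 carries a hydrogen and C3 a methylene bearing a methyl ester. Right-hand side, both members: one molecule, with a five-membered ring running C3, N4, N2, N1, C9 and back to C3. New on the right: two bonds, N1-C9 and N4-C3. Gone: no pair of atoms joined on the left stands apart on the right, so nothing breaks outright. What disappears is the triple bond, with C9-C3 now drawn as a ring bond, and the open azide chain, now closed into the ring. The swapped group sits directly on N1 on both sides, an atom whose bonds change. In the cyanomethyl member a methylene stands on N1 and the cyano group stands on that methylene. In the isopropyl member the central carbon of the group stands on N1 and carries two methyl groups.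

One definition serves both members: right-hand side less left-hand side, taken between the separate, relaxed molecules of the two sides; reactants and products keep their gas-phase structures, and the solvent model is applied to these in a single-point calculation; a difference of 1.0 kcal/mol or less is too close to call; above that, the lower reaction energy is the more negative or less positive one; only the medium changes; the reaction energies stay electronic and at B3LYP-D3(BJ)/def2-SVP.

The cyanomethyl member has a reaction energy of -77.5 kcal/mol in the gas phase, the isopropyl member one of -78.1 kcal/mol: too close to call, the difference being 0.6 kcal/mol.

In a conductor-like polarizable continuum model of acetonitrile the cyanomethyl member shows a reaction energy of -76.4 kcal/mol, the isopropyl member one of -77.6 kcal/mol; the difference comes to 1.2 kcal/mol, and the lower value belongs to the isopropyl member.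

On paper, the isopropyl member's reaction forwards and the cyanomethyl member's backwards add up to an exchange, whose energy is the isopropyl member's reaction energy less the cyanomethyl member's.

Putting the conductor-like model of acetonitrile in place of the gas phase shifts the cyanomethyl member's reaction energy by +1.1 kcal/mol and the isopropyl member's by +0.5 kcal/mol; that takes the difference from -0.6 kcal/mol to -1.2 kcal/mol: a change of 0.6 kcal/mol.

For this class the count runs over 420 pairs, which draw on 327 reactions: by size, reaction energies shift by 1.2 kcal/mol in the median and differences change by 0.4 kcal/mol; eight in ten differences change by no more than 1.0 kcal/mol; ranking is possible in the gas phase for 264 pairs: in the conductor-like model of acetonitrile the ranking comes out the same in 215, opposite in 1, too close to call in 48; this pair is one of the pairs counted for the class.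

Looking ahead to the next pair of this class, take the difference in the conductor-like model of acetonitrile to be its value in the gas phase: within 1.0 kcal/mol of that value eight times out of ten; in 215 of the 264 ranked pairs the lower member stays the same; single reaction energies are shifted at least twice as much, 1.2 kcal/mol against 0.4 kcal/mol in the median; agreement between the two settings is counted; the accuracy of the continuum model is a separate matter.

Carried over unchanged, this pair's difference would be off by 0.6 kcal/mol, within the 1.0 kcal/mol allowed; the call is too close in the gas phase; in the conductor-like model of acetonitrile the lower reaction energy belongs to the isopropyl member.

How often such an estimate holds was counted on some computed cases of the class; for further cases it may hold less often.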